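In `CC[C:3]([CH:2]=[O:9])=[C:7](C)[CH3:1]>>CC/[C:3](=[CH:2]/[OH:9])[C:7](C)=[CH2:1]`, the bonds to make and break are H1-O9 and H1-C1. The step drawn here, read from left to right, is a [1,5] sigmatropic shift of hydrogen from a methyl group, cis to the carbonyl group, to the oxygen of an enone or enal, giving a dienol. The reactant is an enal: C2 carries the aldehyde hydrogen and the carbonyl oxygen O9, and its neighbour C3 bears an ethyl group and is double-bonded to C7. C7 carries two methyl groups, and one of them, C1, bears H1. C1 and O9 stand at the two ends of the chain C1, C7, C3, C2, O9. Along that chain, C2-O9 drops to a single bond, C3-C2 rises to a double bond, C7-C3 drops to a single bond and C1-C7 rises to a double bond. The product carries a hydroxyl group on C2 and a methylene end at C1. The two barriers told here count from the reactant at its lowest located minimum; in this class one molecule passes through the saddle point; all at B3LYP-D3(BJ)/def2-SVP in the gas phase, the geometries and harmonic frequencies too. A barrier with zero-point energy is the electronic barrier plus the change in the energy that vibrations retain at absolute zero. This step's barrier is 26.9 kcal/mol in electronic energy and 24.3 kcal/mol with zero-point energy: a correction of -2.6 kcal/mol. Counted over 225 of the class's steps, the correction has a median of -2.6 kcal/mol; the middle four fifths reach from -2.8 kcal/mol to -2.5 kcal/mol; the step told here lies inside that range. A margin of 0.2 kcal/mol around the electronic barrier less 2.6 kcal/mol took in at least four in five of these steps: keep it for a further step. 26.9 kcal/mol less 2.6 kcal/mol leaves 24.3 kcal/mol; computed: 24.3 kcal/mol; the gap, 0.0 kcal/mol, lies inside the margin.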